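Reading `COC[N+:4]([BH3-:5])=[CH2:7]>>COC[N:4]([BH2:5])[CH3:7]`, the bond to make is H5-C7 and the bond to break is B5-H5. As drawn, from left to right, this step is a hydride shift from boron to carbon in the Lewis adduct of a borane and an imine. The step starts from the Lewis adduct of the borane and the imine, and the B-N bond stays; the saddle point and the path are computed here for that adduct alone, in the gas phase. The molecule on the left is neutral overall and carries two formal charges, a plus on N4 and a minus on B5. N4 bears the methoxymethyl group. C7 is a methylene end, joined to N4 by a double bond, and C7-N4 drops to a single bond on the right. B5 has three hydrogens on the left, and H5 is one of them. The molecule on the right is neutral too, and it has no formal charge on any atom. There B5 has two hydrogens and three bonds in all. C7 has the former H5 as its third hydrogen and is a methyl carbon. N4 has three bonds on the right, against four on the left, counting the double bond twice. The class is one in which one molecule becomes another; for both reaction energies the reactant side's energy is taken off the product side's: a difference between the reactant and the product, each at its lowest located minimum; geometries, harmonic frequencies and energies are all computed at B3LYP-D3(BJ)/def2-SVP in the gas phase. The electronic reaction energy of this step, -31.5 kcal/mol, becomes -29.6 kcal/mol with zero-point energy: the correction amounts to +1.9 kcal/mol. Every vibration keeps some energy even at absolute zero, its zero-point energy, and the correction is the change of that energy; the number of molecules stays the same, so no free motion is traded for vibration: the correction comes from vibrations that have grown stiffer or softer. Across all classes, over 17,607 computed steps in which one molecule becomes another (none larger than 26 non-hydrogen atoms), the middle one of the corrections is 0.0 kcal/mol; four in five stay between -0.9 kcal/mol and +1.9 kcal/mol; where no class is known, the rule by the count of molecules adds nothing to the electronic reaction energy; keep a margin of 1.9 kcal/mol. Taken by itself, this class has 108 counted steps with a median correction of +1.9 kcal/mol, and +1.1 kcal/mol to +2.8 kcal/mol holds four in five; this step lies inside that range. On a further step of the class the estimate of the reaction energy with zero-point energy is its electronic reaction energy plus 1.9 kcal/mol, with a margin of 0.9 kcal/mol, that range's farthest reach from its median, which covers at least four in five of the counted steps; both margins are on the correction between the two kinds of energy, neither on the level's own error. Here the rule by the count of molecules leaves -31.5 kcal/mol as it stands, and the calculation gives -29.6 kcal/mol: a gap of 1.9 kcal/mol, inside that rule's margin of 1.9 kcal/mol. The class's rule on this step: -31.5 kcal/mol plus 1.9 kcal/mol gives -29.6 kcal/mol, which is the computed value to the tenth; the nearer estimate is the class's.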